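`c1ccc([C:3]2=[C:9](C3CCC3)[C:8](=[O:2])[C:7](=[O:4])[O:10]2)cc1>>[O+:4]#[C-:7].c1ccc([C:3](=[O:10])[C:9](C2CCC2)=[C:8]=[O:2])cc1`

`O=C(C(F)(F)F)[C:9]1=[C:3](c2ccccc2)[O:10][C:7](=[O:4])[C:8]1=[O:2]>>[O+:4]#[C-:7].O=C(C(F)(F)F)[C:9]([C:3](c1ccccc1)=[O:10])=[C:8]=[O:2]`

Read from left to right, both reactions drawn here are of one class: each is a loss of carbon monoxide from a furan-2,3-dione to an alpha-oxoketene.

The single change between the two structures is the group on C9: a cyclobutyl ring in the cyclobutyl member, a trifluoroacetyl group in the trifluoroacetyl member. The rest of the drawing is the same. Each starting material is a five-membered ring made of C3, C9, C8, C7 and O10. C3 carries a phenyl ring and a double bond to C9. C8 is a ketone carbon with O2 on it. C7 is the ring's ester carbon, with O4 on it and a single bond to O10. In both members the same two bonds break, O10-C7 and C7-C8, and C7 leaves the ring with O4 still attached. No bond forms between atoms that were apart in the starting material. What remains of the ring opens into a chain. O10-C3 rises to a double bond, and C3 is now a ketone carbon holding the phenyl ring. C9-C3 drops to a single bond. C8-C9 rises to a double bond, and C9, C8 and O2 form the ketene unit. In the departing fragment, C7-O4 rises to a triple bond. The changed group takes no part in either broken bond. It sits on C9, which is bonded directly to C3 and to C8, one end of the broken C7-C8 bond. The products are carbon monoxide, from C7 and O4, and the alpha-oxoketene, which holds the phenyl ketone and carries the cyclobutyl ring or the trifluoroacetyl group on C9.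

Gaps of 1.0 kcal/mol or less are left uncalled; the energies in both media rest on the geometries optimised in the gas phase; the barriers are told in electronic energy, all of them at B3LYP-D3(BJ)/def2-SVP; both members' barriers are counted from the reactant at its lowest located minimum.

In the gas phase the barrier is 34.2 kcal/mol for the cyclobutyl member and 30.4 kcal/mol for the trifluoroacetyl member; between the two lies a gap of 3.8 kcal/mol, the trifluoroacetyl member being the lower.

The cyclobutyl member's barrier stands at 37.1 kcal/mol and the trifluoroacetyl member's at 32.3 kcal/mol in a conductor-like polarizable continuum model of acetonitrile: the two lie 4.8 kcal/mol apart, and the trifluoroacetyl member has the lower barrier.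

Set against the gas phase, the conductor-like model of acetonitrile moves the cyclobutyl member's barrier by +2.9 kcal/mol and the trifluoroacetyl member's by +1.9 kcal/mol; the trifluoroacetyl member's barrier less the cyclobutyl member's makes a gap of -3.8 kcal/mol before the change and of -4.8 kcal/mol after, a move of 1.0 kcal/mol.

Taking the counted pairs of the class together, 345 pairs of 238 reactions, a gap moves by 0.4 kcal/mol in the median where a barrier moves by 3.0 kcal/mol (sizes alone), and by 0.9 kcal/mol or less in eight pairs of ten; of the 196 pairs whose gap is called in the gas phase, the order is kept in the conductor-like model of acetonitrile by 183, turned round by none and too close to call for 13; this pair is one of those counted.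

Turning to a further pair of the class, carry the gap over from the gas phase to the conductor-like model of acetonitrile unchanged and allow 0.9 kcal/mol, which covers eight cases of ten; a barrier by itself moves by 3.0 kcal/mol in the median, at least twice as far as a gap (0.4 kcal/mol); the 0.9 kcal/mol comes from the spread of the gaps' moves and holds nothing of the error of the continuum model.

For this pair the gap's move is 1.0 kcal/mol: beyond the 0.9 kcal/mol of eight in ten; and the order stands: the lower barrier is the trifluoroacetyl member's in the gas phase and in the conductor-like model of acetonitrile.

How often such an estimate holds was counted on some computed cases of the class; for further cases it may hold less often.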